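Shown `C(C[C@H](O)c1c(cnc2[c:3]1[cH:6][c:8](cc2)OC)F)[C@@H]1CCN([C@H]2C[C@@H](C2)c2c(ccc(c2)F)F)C[C@@H]1C(=O)O.[CH3:9]>>[C@@H](O)(C1[C:3]2C(=CC=[C:8]([C@@H:6]2[CH3:9])OC)N=CC=1F)CC[C@H]1[C@H](CN([C@H]2C[C@H](c3cc(F)ccc3F)C2)CC1)C(=O)O`, the forecaster thought of the price that attack at C6 would exact from the conjugation of that ring. The step is an attack of a small carbon radical at a ring carbon of a six-membered aromatic ring.

The substrate holds a fused pair of six-membered rings, and one of them contains a ring nitrogen and a fluorine. C6 carries a hydrogen and lies between C3, a ring-fusion carbon, and C8, which bears the methoxy group. The carbon next to C3 in the nitrogen-containing ring carries a hydroxyalkyl chain, and this chain leads to a saturated nitrogen ring with a carboxylic acid group. In the product C6 is tetrahedral and bears the methyl group. C6-C9 is the one new bond drawn, C3-C6 and C8-C6 are drawn as single bonds, and the unpaired electron is drawn on C3.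

The forecaster reasoned that this price should stay below the one paid by a simple benzene ring. It reasoned that the pyridine ring would keep much of its own conjugation and that the radical would spread over the extended system. The methyl radical was thought to be nearly neutral, so the methoxy group on C8 should have only a slight polar effect. The hydroxyalkyl substituent next to C3 should raise the barrier somewhat. Attraction between the incoming radical and the large substrate should partly offset that rise. The forecaster concluded that these terms would combine into a single value for the barrier. The forecaster reasoned that the step would release energy, and that the forming bond should therefore be long at the transition state.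

From here on, energies are gas-phase electronic energy, measured from the separated molecules. The neural network potential OrbMol v2 yielded structures and energies.

The calculation gives a barrier of 5.0 kcal/mol. The blind guess of 6.5 kcal/mol for the barrier lay 1.5 kcal/mol too high. For the step as a whole, the energy comes to a -27.1 kcal/mol reaction energy between the isolated, relaxed molecules of the two sides. A single initial conformer lies behind the barrier.

Around the attacked carbon, the optimised structures have C3-C6 of length 1.41 Å in the path's first minimum, C3-C6 measuring 1.43 Å at the saddle and C3-C6 measuring 1.51 Å in the path's last minimum. The second ring bond at that carbon shows C8-C6 of length 1.37 Å at the start of the path, C8-C6 measuring 1.40 Å at the saddle point and C8-C6 measuring 1.50 Å at the product end. The new bond appears with C6-C9 of length 1.55 Å at the end of the path. There remains C6-C9 measuring 2.28 Å at the saddle. The guess of 2.30 Å for C6-C9 proved 0.02 Å too long. The potential imitates ωB97M-V in def2-TZVPD. The energy of the separated reactants was raised by four tenths of a kcal/mol, a shift fitted to DFT on steps of this kind.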